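`O=[C:7]1[CH2:1][C@:3](c2ccc(Br)cc2)(C(F)(F)F)[O:5]1`

The case discussed here is a four-membered lactone, and its substituents can be read straight from the drawing. C3, the ring carbon bonded to the ring oxygen O5, bears two groups, a para-bromophenyl group and a trifluoromethyl group, and it is a stereocentre. C1, its neighbour in the ring, is a plain methylene group with two hydrogens and no substituent. C7, the other neighbour of C1, is the carbonyl carbon of the lactone: it carries the exocyclic oxygen and closes the ring through O5. The reaction as drawn is `O=[C:7]1[CH2:1][C@:3](c2ccc(Br)cc2)(C(F)(F)F)[O:5]1>>O=[C:7]=[CH2:1].FC(F)(F)[C:3](c1ccc(Br)cc1)=[O:5]`.

Reading across the arrow, the ring is gone and two fragments stand in its place. One is ketene, made up of C1, C7 and the carbonyl oxygen. The other is an aryl trifluoromethyl ketone, made up of C3, O5 and the two substituents of C3. Two ring bonds must break to get there, C1-C3 and O5-C7, and these two bonds share no atom. The other two ring bonds stay in place and change their order. C1-C7 rises to a double bond, the carbon-carbon bond of ketene, and C3-O5 rises to a double bond, the carbonyl group of the ketone. Reactant and both products are neutral as drawn, and no hydrogen changes place. The drawing says nothing on the timing of the two breaking bonds, and this discussion leaves that open. The question taken up here is how high the saddle point of this cleavage stands.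

No structure was relaxed in a solvent: each number there rests on single points at the gas-phase geometries and is set against the gas phase; energies are electronic, at B3LYP-D3(BJ)/def2-SVP, the barrier counted from the minimum at the reactant end of the path; 0.5 kcal/mol or less counts as about the same. For this cleavage the calculation finds a barrier of 52.6 kcal/mol in the gas phase. The saddle point in question is the same one throughout, the one linking the lactone to ketene and the ketone. With the conductor-like model, acetonitrile raises the barrier by 2.3 kcal/mol; toluene raises it by 1.3 kcal/mol. With SMD, acetonitrile raises the barrier by 3.2 kcal/mol; toluene raises it by 1.6 kcal/mol. Between the conductor-like model and SMD the barrier differs most for acetonitrile: by 0.9 kcal/mol, SMD's being the higher. The bromine and the three fluorine atoms stay bonded as drawn on both sides of the arrow. Charges are IAO charges. The labelled atoms are C1, the ring methylene carbon; C3, the ring carbon bearing the aryl and trifluoromethyl groups; O5, the ring oxygen; and C7, the carbonyl carbon; at them C1-C3 and O5-C7 break, while C1-C7 and C3-O5 each rise to a double bond. Signs aside, the labelled atoms bear 0.23 e more charge at the transition state than at the reactant end of the path. In every 100 steps computed alike whose labelled atoms bear over 0.10 e more charge, signs aside, at the transition state, acetonitrile in the conductor-like model lowers the barrier in 62, raises it in 17 and leaves it about the same in 21: this step belongs to the 17 with the higher barrier; in SMD acetonitrile raises this step's barrier.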